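The drawn structures say what must change: `c1c(cccc1/[CH:6]=[CH:2]/C(=O)N1CCN(C1=O)C(C(C)(C)C)=O)F.[cH:5]1[cH:7][cH:4]o[cH:9]1>>N1(C(N(CC1)C(C(C)(C)C)=O)=O)C(=O)[C@@H:2]1[C@@H:6](c2cccc(c2)F)[C@H:9]2[CH:5]=[CH:7][C@@H:4]1O2`.

In the substrate, C2 and C6 are the two alkene carbons. C2 carries the carbonyl group, and C6 carries the fluorinated ring. In the furan, C9 and C4 stand next to the ring oxygen, and C5 and C7 lie between them. Across the arrow, C6-C9 and C2-C4 form, C2-C6 turns into a single bond, and C5-C7 becomes a double bond. The ring oxygen then bridges C9 and C4. This is a Diels-Alder reaction.

How high should the barrier be? The forecaster was given the structures, the changing bonds, the method and the questions, but no number. The forecaster reasoned that furan was a poor diene because the reaction would give up the stabilisation of its ring. The forecaster judged that the imide carbonyl group would activate the dienophile only to a limited degree without a Lewis acid. It thought the second carbonyl group on the ring nitrogen would help a little. It argued that the aryl group on C6 would work against reaction because its conjugation with the alkene would be lost at the transition state. It also expected some of the binding between the two partners to be lost there. The forecaster inferred a figure for the barrier from these points.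

Which new bond should be the shorter at the transition state? The forecaster reasoned that the carbonyl group would polarise the alkene and make C6 the electrophilic terminus. It expected electron flow from the furan to advance C6-C9 further than C2-C4. It expected partial negative charge to spread from C2 into the imide carbonyl group. The forecaster thought the aryl group on C6 would slow this advance somewhat, so the two bonds should differ clearly but not extremely.

Now the energy. The scale is gas-phase electronic energy, from the two partners' complex. Both energies and geometries were taken from a neural network potential named OrbMol v2. The potential was fitted to ωB97M-V with def2-TZVPD. A small network taught on like steps at the potential's target DFT level corrected both geometries and energies.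

How high is the step? The computation finds a 25.4 kcal/mol barrier, and the blind forecast of 27.0 kcal/mol for the barrier ended up 1.6 kcal/mol too high. The barrier is counted from one arrangement and conformer of the partners, and a lower one may exist.

And the balance of the step? It comes to a -4.2 kcal/mol reaction energy, between the path's two minima.

How do the bonds stand at the transition state? Charges and Wiberg bond orders come from GFN2-xTB. The alkene of the substrate shows a bond order of 1.38 for C2-C6 at the saddle. Within the furan ring the same picture holds a bond order of 1.28 for C9-C5, a bond order of 1.57 for C5-C7 and a bond order of 1.30 for C7-C4. The two new bonds stand at a bond order of 0.39 for C6-C9 and a bond order of 0.34 for C2-C4.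

What are the lengths of these two bonds? The product has C6-C9 of length 1.57 Å at the path's end and a C2-C4 distance of 1.57 Å in the path's last minimum. The saddle point has C6-C9 of length 2.07 Å at the transition state, and the guess of 2.03 Å for C6-C9 lay 0.04 Å too short. The other new bond there shows a C2-C4 separation of 2.14 Å at the transition state; the guess of 2.42 Å for C2-C4 came out 0.28 Å too long. The carbonyl group on the alkene lies away from the diene (exo), and the other approach is not told here.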